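How do the bonds change in `CC(=O)[N-:6]/[N+:3](C)=[N:8]/C(F)F.FC(F)(F)[C:7]#[CH:2]>>CC(=O)[N:6]1[N:3](C)[N:8](C(F)F)[C:7](C(F)(F)F)=[CH:2]1`, and what does the barrier of this step come to?

N8-C7 and N6-C2 are the two bonds to be made, and no bond is broken outright. N8-N3 drops to a single bond, and C7-C2 drops from a triple to a double bond. The step drawn here, read from left to right, is a 1,3-dipolar cycloaddition of an azimine to an alkyne.

Take the nitrogen molecule, `CC(=O)[N-:6]/[N+:3](C)=[N:8]/C(F)F`, and read along its chain of three nitrogen atoms. N3 stands in the middle, with a methyl group and the formal positive charge. N6 stands at one end, with the formal negative charge and an acetyl group, attached through the carbonyl carbon. N8 stands at the other end, double-bonded to N3 and carrying a difluoromethyl group. N6-N3 is drawn as a single bond on both sides of the arrow. N6 and N8, the two ends of the chain, take up the new bonds, and N3 forms none.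

The partner, `[CH:2]#[C:7]C(F)(F)F`, is a small molecule with two carbon atoms joined by a triple bond. C7 carries a trifluoromethyl group and C2 carries one hydrogen. Each of these two carbons takes one new bond: C7 bonds to N8, and C2 bonds to N6.

The product, `CC(=O)[N:6]1[CH:2]=[C:7](C(F)(F)F)[N:8](C(F)F)[N:3]1C`, has a new ring of five atoms, with three nitrogen atoms in a row and two carbon atoms, and it has no formal charge left. In that ring N6 bears the acetyl group, N3 the methyl group, N8 the difluoromethyl group, C7 the trifluoromethyl group and C2 its hydrogen.

Counted from the separated molecules; in this class two molecules meet at the saddle point; all at B3LYP-D3(BJ)/def2-SVP in the gas phase, the geometries and harmonic frequencies too. Zero-point energy is what a molecule's vibrations keep at absolute zero; a barrier takes in its change from starting point to saddle point. This reaction's barrier: 3.8 kcal/mol in electronic energy, 4.8 kcal/mol with zero-point energy; the correction is +1.0 kcal/mol. Four in five of 338 counted reactions of the class show a correction from +0.7 kcal/mol to +1.3 kcal/mol, median +1.0 kcal/mol. What to try on a further reaction of the class: add 1.0 kcal/mol, allow a margin of 0.3 kcal/mol; at least four cases in five stayed inside that. Here: 3.8 kcal/mol plus 1.0 kcal/mol makes 4.8 kcal/mol, against 4.8 kcal/mol computed: 0.0 kcal/mol apart, inside the margin.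

How often such an estimate holds was counted on some computed cases of the class; for further cases it may hold less often.

On the same geometries the more reliable ωB97M-V/def2-TZVP gives this step an electronic barrier of 10.8 kcal/mol.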